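Start with the two molecules as drawn. The nitrone `[CH2:7]=[N+:4]([O-:3])C1CC1` carries a cyclopropyl group on N4, which also bears O3 and is double-bonded to the unsubstituted methylene carbon C7. The alkyne `[CH:6]#[C:8]CN(C)C(C)=O` has only a hydrogen on its end carbon C6, while C8 carries a methylene group leading on to an amide nitrogen that bears a methyl and an acetyl group. Drawn out, the reaction is `C1CC1[N+:4](=[CH2:7])[O-:3].CC(=O)N(C)C[C:8]#[CH:6]>>CC(=O)N(C)C[C:8]1=[CH:6][CH2:7][N:4](C2CC2)[O:3]1`. As drawn, from left to right, this step is a 1,3-dipolar cycloaddition of a nitrone to an alkyne. Two bonds form, C7-C6 and O3-C8. The product holds a five-membered ring, with the cyclopropyl group still on the ring nitrogen.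

What would one guess from these drawings alone? The forecaster thought the cyclopropyl group would act on the forming bonds only weakly. The forecaster reasoned that the methylene would insulate the triple bond from the amide nitrogen. That alkyne would then count as unactivated, and the barrier should stand clearly above that of an activated partner. The forecaster expected the bending of the linear alkyne to cost energy at the transition state. For the overall energy change the forecaster reasoned that the alkyne pi bond would be weak and the product would keep a full double bond. The forecaster expected an energy release larger than for an alkene.

For the height of the climb, the level is ωB97M-V/def2-TZVP//B3LYP-D3(BJ)/def2-SVP in the gas phase, the energies are given in electronic energy and a barrier is counted from the separated molecules, unless something else is named. The calculation finds a barrier that comes to 9.5 kcal/mol above the separated molecules, in electronic energy at ωB97M-V/def2-TZVP//B3LYP-D3(BJ)/def2-SVP in the gas phase. The blind forecast of 17.0 kcal/mol for the barrier in electronic energy above the separated molecules at ωB97M-V/def2-TZVP//B3LYP-D3(BJ)/def2-SVP in the gas phase lies 7.5 kcal/mol over the calculated value.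

That bare figure is one of several for the same saddle point. Next comes a barrier that comes to 10.8 kcal/mol above the separated molecules, in electronic energy with zero-point energy at ωB97M-V/def2-TZVP//B3LYP-D3(BJ)/def2-SVP in the gas phase. The enthalpy of activation is the heat content of the transition state minus that of the reactants, with zero-point and thermal motion counted in. The calculation has a barrier that comes to 10.3 kcal/mol above the separated molecules, in enthalpy at ωB97M-V/def2-TZVP//B3LYP-D3(BJ)/def2-SVP in the gas phase. Then comes free energy, with a barrier that comes to 23.8 kcal/mol above the separated molecules, in free energy (harmonic, 1 atm) at ωB97M-V/def2-TZVP//B3LYP-D3(BJ)/def2-SVP in the gas phase. The low modes get their own treatment in a barrier that comes to 24.6 kcal/mol above the separated molecules, in free energy (low modes after Grimme, 1 atm) at ωB97M-V/def2-TZVP//B3LYP-D3(BJ)/def2-SVP in the gas phase. Moving to the other standard state gives a barrier that comes to 22.7 kcal/mol above the separated molecules, in free energy (low modes after Grimme, 1 M) at ωB97M-V/def2-TZVP//B3LYP-D3(BJ)/def2-SVP in the gas phase.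

From where should a chemist count the climb? Between the two zeros, counted from the complex of the two partners the barrier in electronic energy at B3LYP-D3(BJ)/def2-SVP in the gas phase is 9.1 kcal/mol higher than counted from the separated molecules. Keep basis-set superposition in mind: with a double-zeta basis, partners that sit close use each other's basis functions, so the complex and the saddle point both come out a few kcal/mol too low relative to the separated molecules. That complex is a minimum of its own at the reactant end of the path. From it the calculation shows a barrier that comes to 16.9 kcal/mol above the complex of the two partners, in electronic energy at ωB97M-V/def2-TZVP//B3LYP-D3(BJ)/def2-SVP in the gas phase.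

The step ends at the product `CC(=O)N(C)CC1=CCN(C2CC2)O1`. The path has a reaction energy that comes to -44.5 kcal/mol between the minima at the two ends of the path, in electronic energy at ωB97M-V/def2-TZVP//B3LYP-D3(BJ)/def2-SVP in the gas phase. The step shows a reaction energy that comes to -42.4 kcal/mol between the minima at the two ends of the path, in electronic energy at B3LYP-D3(BJ)/def2-SVP in the gas phase. The two sides show a reaction energy that comes to -54.9 kcal/mol between the separate, relaxed molecules of the two sides, in electronic energy at ωB97M-V/def2-TZVP//B3LYP-D3(BJ)/def2-SVP in the gas phase. The blind forecast of -42.0 kcal/mol for the reaction energy in electronic energy between the separate, relaxed molecules of the two sides at ωB97M-V/def2-TZVP//B3LYP-D3(BJ)/def2-SVP in the gas phase lies 12.9 kcal/mol over the calculated value.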